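The question is how the four cycloaddition paths open to the diene `F[C:3]([CH:2]=[CH2:8])=[CH2:9]` and the dienophile `O=C[C:5](F)=[CH2:1]` differ in their bonds, their transition states and their barriers.

In the diene, a fluorine sits on the inner carbon C3, which is bonded to the methylene end C9 and to C2. C2 carries a hydrogen and is bonded to the other methylene end, C8. In the dienophile, C5 carries a fluorine and the formyl group, and its partner C1 is a methylene end.

The fork lies in which ends meet. The para paths form C8-C5 and C9-C1: `F[C:3]([CH:2]=[CH2:8])=[CH2:9].O=C[C:5](F)=[CH2:1]>>O=C[C@@:5]1(F)[CH2:8][CH:2]=[C:3](F)[CH2:9][CH2:1]1`. The meta paths form C8-C1 and C9-C5: `F[C:3]([CH:2]=[CH2:8])=[CH2:9].O=C[C:5](F)=[CH2:1]>>O=C[C@@:5]1(F)[CH2:9][C:3](F)=[CH:2][CH2:8][CH2:1]1`. On every path C2-C3 rises to a double bond. C8-C2 drops to a single bond, C3-C9 drops to a single bond and C5-C1 drops to a single bond. In the para product `O=C[C@@:5]1(F)[CH2:8][CH:2]=[C:3](F)[CH2:9][CH2:1]1`, C3 and C5 stand opposite each other in the six-membered ring. In the meta product `O=C[C@:5]1(F)[CH2:1][CH2:8][CH:2]=[C:3](F)[CH2:9]1`, C9 alone separates them. Each regiochemistry comes in two forms: endo, where the formyl group points towards the diene's two inner carbons, and exo, where it points away from them. That makes four paths, and on each the reacting atoms form a ring of six atoms.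

The forecaster reasoned that the fluorine on C3 would push electron density through a lone pair to C9. It reasoned that C1 would be the carbon most depleted by the formyl group, and that C9 would therefore pair best with C1. The forecaster argued that the meta paths would force C9 into contact with C5 and its two substituents. It expected para to lie clearly below meta on both counts. The forecaster pictured the endo formyl carbon over the developing ring and in contact with the diene pi system. It expected endo to lie below exo in both regiochemistries, by a gap narrower than the one between para and meta. The forecaster expected that the barriers would rise from endo para through exo para and endo meta to exo meta.

What follows is electronic energy at ωB97M-V/def2-TZVP on geometries from B3LYP-D3(BJ)/def2-SVP in the gas phase, with each barrier counted from the separated molecules, wherever nothing else is named. The blind forecast that the barriers would rise in the order the endo para path, the exo para path, the endo meta path and the exo meta path stays open: the calculation does not settle it: in rising order of the barrier in electronic energy above the separated molecules at ωB97M-V/def2-TZVP//B3LYP-D3(BJ)/def2-SVP in the gas phase: the endo para path, 18.4 kcal/mol, and the endo meta path, 18.6 kcal/mol, and the exo para path, 18.7 kcal/mol, and the exo meta path, 19.0 kcal/mol, about the same.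

The transition states come next. By bond order is meant the Wiberg bond order in the IAO basis, at B3LYP-D3(BJ)/def2-SVP. The optimised structure on the first para route has C8-C5 at 2.59 Å and C9-C1 at 2.04 Å at the transition state of the exo para path, and at the transition state of the exo para path, C9-C1 is further along than C8-C5. The two new bonds there come to a synchronicity of 0.59 at the transition state of the exo para path, and the two forming bonds have made 33% of their change in bond order on average at the transition state of the exo para path.

Its partner route brings the same two bonds. C9-C1 at the transition state of the endo para path, 2.04 Å, is shorter than C8-C5, 2.60 Å. That structure has a synchronicity of 0.57 at the transition state of the endo para path, and the two forming bonds have made 33% of their change in bond order on average at the transition state of the endo para path.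

The meta routes join the opposite ends. The calculation puts C8-C1 at 2.04 Å and C9-C5 at 2.56 Å at the transition state of the exo meta path, and at the transition state of the exo meta path, C8-C1 is further along than C9-C5. That saddle point has a synchronicity of 0.62 at the transition state of the exo meta path, and the two forming bonds have made 34% of their change in bond order on average at the transition state of the exo meta path. C9-C5 at the transition state of the endo meta path, 2.57 Å, is longer than C8-C1, 2.03 Å, and at the transition state of the endo meta path, C9-C5 is less advanced than C8-C1. Here the new bonds show a synchronicity of 0.59 at the transition state of the endo meta path, and the two forming bonds have made 34% of their change in bond order on average at the transition state of the endo meta path. The transition state is early in all four paths.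

Now the barriers side by side. The barrier in electronic energy above the separated molecules at ωB97M-V/def2-TZVP//B3LYP-D3(BJ)/def2-SVP in the gas phase of the endo para path and that of the endo meta path lie 0.2 kcal/mol apart, which counts as about the same. The endo para path and the endo meta path lie too close to name a winner. The next pair is the two para routes: the barrier in electronic energy above the separated molecules at ωB97M-V/def2-TZVP//B3LYP-D3(BJ)/def2-SVP in the gas phase of the exo para path and that of the endo para path lie 0.3 kcal/mol apart, which counts as about the same. Across the four paths the calculation comes to a range of 0.6 kcal/mol between the lowest and the highest value of the barrier in electronic energy above the separated molecules at ωB97M-V/def2-TZVP//B3LYP-D3(BJ)/def2-SVP in the gas phase in the series.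

The reaction energies remain. In rising order of the reaction energy in electronic energy between the separate, relaxed molecules of the two sides at ωB97M-V/def2-TZVP//B3LYP-D3(BJ)/def2-SVP in the gas phase: the endo para path, -49.5 kcal/mol, and the exo para path, -49.5 kcal/mol, and the endo meta path, -49.3 kcal/mol, and the exo meta path, -49.3 kcal/mol, about the same.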